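`Cc1ccc2c(c1)O[C@H](c1ccco1)C[C:7]2=[O:1].[MnH:5]<-1<-2(<-[NH:4](CC[P:3]2(C)C)CC[P]1(C)C)(<-[C-]#[O+])<-[C-]#[O+]`

The groups around Mn5 open this case, in the step `Cc1ccc2c(c1)O[C@H](c1ccco1)C[C:7]2=[O:1].[MnH:5]<-1<-2(<-[NH:4](CC[P:3]2(C)C)CC[P]1(C)C)(<-[C-]#[O+])<-[C-]#[O+]>>Cc1ccc2c(c1)O[C@H](c1ccco1)C[C@@H:7]2[O-:1].[Mn+:5]<-1<-2(<-[P:3](CC[NH:4]2CC[P]1(C)C)(C)C)(<-[C-]#[O+])<-[C-]#[O+]`. At the start Mn5 carries two carbon monoxide ligands and an amine pincer with two dimethylphosphino arms. H5 sits on Mn5 as a hydride and H4 sits on N4. The partner is a cyclic aryl ketone with its carbonyl at C7-O1, and its rings carry a furyl group and a methyl group. The two molecules form a single complex at the start. What happens here is a hydride transfer from manganese to a carbonyl carbon, which gives an ion pair. In the drawing C7-H5 forms while Mn5-H5 breaks. Both geometries and energies rest on a neural network potential named OrbMol v2. It is not drawn, but at the end H5 is still held by Mn5 as well.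

The forecaster saw the structures, the type of step, the method and a remark on the start, and no number. The forecaster judged H5 quite hydridic, pushed by two basic phosphino arms and the neutral amine on a metal with only two carbon monoxide ligands to withdraw density. It reasoned that the methyl groups on phosphorus left the approach to Mn5 open, with slight steric strain. It judged C7 a less eager partner, as addition loses the conjugation of the carbonyl with a ring bearing a donating oxygen in the ortho position, and it gave the neighbouring furyl-bearing carbon only a mild inductive effect. It expected an uphill step, as the gas phase offers no stabilisation for charge separation. Yet it reasoned that a strong hydrogen bond from H4 to O1 held the developing alkoxide against the cationic metal fragment, and that the open site on Mn5 added some electrostatic attraction, which kept the cost of the pair modest. It therefore expected a moderate barrier. From the uphill course it also expected a somewhat late saddle point, with Mn5-H5 well stretched and C7-H5 still long but clearly formed.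

The complex was computed as a singlet at all three points. OrbMol v2 approximates ωB97M-V/def2-TZVPD; a small network taught at this level on like steps corrected the electronic energies. The electronic energies contain no zero-point energy, while a hydrogen moves in this step. Counting starts at the first minimum, in gas-phase electronic energy. The calculation places a saddle point 7.5 kcal/mol above the start. Only one starting conformer and arrangement of the partners was followed. The guess for the barrier, 14.0 kcal/mol, was 6.5 kcal/mol too high. The second minimum sits 4.7 kcal/mol above the first, which leaves a return barrier of 2.8 kcal/mol. The guess for end minus start, 6.0 kcal/mol, turned out 1.3 kcal/mol too high. In one direction, forward or back, the barrier is near the method's error.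

The geometry follows, with H5 between Mn5 and C7. At the transition state C7-H5 reads 1.61 Å. On C7-H5 at the saddle the forecaster named 1.55 Å, which is 0.06 Å too short. At the saddle point Mn5-H5 reads 1.69 Å. For Mn5-H5 in the transition state the forecast was 1.75 Å, 0.06 Å too long. The angle Mn5-H5-C7 is 146° at the transition state. At the saddle point O1-C7 comes to 1.25 Å. O1···H4 is 1.93 Å at the transition state. At the saddle point N4-H4 measures 1.03 Å. H4 stays on N4, and at the end it holds O1 in an ion pair, and its own move was not followed. At the saddle point Mn5-N4 measures 2.14 Å. Mn5-P3 is 2.28 Å at the saddle point. No bond lengths are given for the start and the end, as too few were checked. The remaining steps of the cycle were left out.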